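`O=[C:6]=[CH:7]F.FC=[C:3]=[O:9]`

Question: given two molecules of fluoroketene that join to a four-membered lactone, how high is the barrier, how long are the two new bonds at the transition state, and where on the path does that transition state lie?

The forecaster thought at once of a cycloaddition that would use the carbon-carbon double bond of one ketene and the carbon-oxygen double bond of the other. It reasoned that no fragment leaves, so the barrier should come from bending two linear cumulenes and bringing them together. The forecaster pictured the terminal carbon C7 reaching toward the central carbon C3, while O9 would swing toward C6 much later. On the fluorine atoms, the forecaster argued that the one on C7 should take away some of that carbon's nucleophilic character, and, mistakenly, that it should also steady enolate-like character developing in its own ketene; attack by C7 in fact makes that ketene acylium-like and the other ketene enolate-like. The forecaster thought that the fluorine of the other ketene would make C3 a stronger electrophile and would help to spread the negative charge building on O9. It reasoned that these effects should cancel roughly, so the barrier was expected to lie near that of an unsubstituted ketene pair. For the geometry, the forecaster expected the carbon-carbon contact to be the shorter of the two and the carbon-oxygen contact to be the longer one. The forecaster judged that one bond would be advanced and the other scarcely started, and that the skeletons would be bent in part only, so it guessed a central transition state.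

Now the structures and the calculation. The whole change is `O=[C:6]=[CH:7]F.FC=[C:3]=[O:9]>>O=[C:6]1[C@@H:7](F)/[C:3](=C\F)[O:9]1`. As drawn, C7-C3 forms and C6-O9 forms, and these two bonds close the ring of the product `O=[C:6]1[O:9]/[C:3](=C/F)[C@@H:7]1F`. The ring of that drawn molecule has four members: three carbons and one oxygen. One fluorine stands on a ring carbon, the other on the exocyclic double bond. The two reactants are the same compound, and what tells them apart is the role each plays: partner A is `O=C=CF`, which bears C6 and C7, and partner B is `O=C=CF`, which bears C3 and O9.

The geometry of the saddle point comes next. The optimised structure has C7-C3 at 1.92 Å at the transition state. On this carbon-carbon distance, the forecast of 2.05 Å for C7-C3 is 0.13 Å longer than the calculated value and counts as a hit. The same bond ends as C7-C3 at 1.51 Å at the product end of the path. The other contact of the saddle point is C6-O9 at 2.56 Å at the transition state. The forecast of 2.45 Å for C6-O9 is 0.11 Å shorter than the calculated value and counts as a hit. In the finished lactone the calculation finds C6-O9 at 1.40 Å at the product end of the path.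

How is charge shared between the two molecules at that point? A word on definitions is needed here: bond orders are Wiberg bond orders in the IAO basis and charges are IAO charges, at B3LYP-D3(BJ)/def2-SVP. By this count, partner A has given up 0.34 e of charge at the transition state. On the receiving side, the oxygen goes from a charge of -0.25 e on O9 at the reactant end of the path to a charge of -0.45 e on O9 at the transition state.

Then the energy. The convention is this: barriers are counted from the separated molecules; unless something else is named they are given in electronic energy, in the gas phase, at ωB97M-V/def2-TZVP//B3LYP-D3(BJ)/def2-SVP. The cost of reaching the saddle point can be split between the two molecules, and the 7.7 kcal/mol of electronic energy to distort partner A, the 13.0 kcal/mol of electronic energy to distort partner B and the electronic interaction energy of -15.1 kcal/mol between them add up to the barrier of 5.6 kcal/mol in electronic energy above the separated molecules at B3LYP-D3(BJ)/def2-SVP in the gas phase. At the level of the single-point energies, the climb comes out as a barrier of 8.0 kcal/mol in electronic energy above the separated molecules at ωB97M-V/def2-TZVP//B3LYP-D3(BJ)/def2-SVP in the gas phase. Set against that number, the blind forecast of 28.0 kcal/mol for the barrier in electronic energy above the separated molecules at ωB97M-V/def2-TZVP//B3LYP-D3(BJ)/def2-SVP in the gas phase lies 20.0 kcal/mol over the calculated value. The lactone itself lies at a reaction energy in electronic energy between the separate, relaxed molecules of the two sides at ωB97M-V/def2-TZVP//B3LYP-D3(BJ)/def2-SVP in the gas phase that comes to -49.4 kcal/mol.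

What remains is how far the two new bonds have come when the saddle point is reached. For the carbon-carbon bond, C7-C3 has made 43% of its change in bond order at the transition state. For the carbon-oxygen bond, C6-O9 has made 10% of its change in bond order. Over the pair, on average the two forming bonds stand at 26% of their change in bond order. As to the place of the saddle point on the path, the blind forecast that the transition state would be central does not hold: the transition state is early.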